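`C[Si](C)(C)O/[C:1]([CH:8]=[CH2:7])=[CH:11]/[CH:9]=[CH:5]\[CH3:3]>>C[Si](C)(C)O[C:1](=[CH:8]/[CH3:7])/[CH:11]=[CH:9]\[CH:5]=[CH2:3]`

`CC(C)(C)O/[C:1]([CH:8]=[CH2:7])=[CH:11]/[CH:9]=[CH:5]\[CH3:3]>>CC(C)(C)O[C:1](=[CH:8]/[CH3:7])/[CH:11]=[CH:9]\[CH:5]=[CH2:3]`

As drawn, from left to right, either reaction is a [1,7]-sigmatropic hydrogen shift.

One thing separates the two starting materials: the oxygen on C1 carries a trimethylsilyl group in the trimethylsiloxy member and a tert-butyl group in the tert-butoxy member. The atom bound to that oxygen is silicon in the first and carbon in the second, and each of those atoms bears three methyl groups. The rest of the drawing is the same for both. Each molecule is an open chain of seven carbons, running C7, C8, C1, C11, C9, C5, C3, with double bonds at C8-C7, C11-C1 and C5-C9. C7 is a methylene end and C3 is a methyl end. In both reactions the H3-C3 bond breaks and the H3-C7 bond forms in the same step. C3-C5, C9-C11 and C1-C8 each rise to a double bond, while C5-C9, C11-C1 and C8-C7 each drop to a single bond. The changed group sits further off from the hydrogen's two carbons: it hangs from C1 through the oxygen, and C8 stands between C1 and C7. Each product is again an open-chain triene with its oxygen group on C1, now with a methyl end at C7 and a methylene end at C3.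

Two barriers that lie 1.0 kcal/mol or less apart count as too close to call; each structure is optimised at B3LYP-D3(BJ)/def2-SVP, and the harmonic frequencies are computed on it at the same level; for either member a barrier is the height above the reactant at its lowest located minimum; the barriers are given at B3LYP-D3(BJ)/def2-SVP, in the gas phase, all of them; 298.15 K and 1 atm, ideal gas, are the conditions of the free energies.

The trimethylsiloxy member's barrier stands at 24.7 kcal/mol and the tert-butoxy member's at 22.9 kcal/mol in electronic energy; between the two lies a gap of 1.8 kcal/mol, the tert-butoxy member being the lower.

The trimethylsiloxy member comes to a barrier of 23.4 kcal/mol in free energy, the tert-butoxy member to one of 22.2 kcal/mol; the tert-butoxy member's is the lower by 1.2 kcal/mol.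

From electronic energy to free energy the trimethylsiloxy member's barrier moves by -1.3 kcal/mol and the tert-butoxy member's by -0.7 kcal/mol; the gap, the tert-butoxy member's barrier less the trimethylsiloxy member's, goes from -1.8 kcal/mol to -1.2 kcal/mol: a move of 0.6 kcal/mol.

With 164 pairs of 66 reactions of this class counted, a gap moves by 0.3 kcal/mol in the median where a barrier moves by 0.7 kcal/mol (sizes alone), and by 0.7 kcal/mol or less in eight pairs of ten; among the 102 pairs with a called gap in electronic energy the order is the same in free energy for 79, the other way round for none and too close to call for 23; this pair is one of those counted.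

If a further pair of this class is in question, take the gap in electronic energy as the estimate of the gap in free energy, usually to within 0.7 kcal/mol; a barrier by itself moves by 0.7 kcal/mol in the median, at least twice as far as a gap (0.3 kcal/mol); these numbers leave aside how near the harmonic treatment comes to the truth.

With 0.6 kcal/mol, the move of this pair's gap lies within the allowance of 0.7 kcal/mol; the order of the two holds, with the tert-butoxy member the lower in electronic energy as in free energy.

How often such an estimate holds was counted on some computed cases of the class; for further cases it may hold less often.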